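`C[C@@H:4]1[CH:3]=[CH:2][CH2:7][S:1]1(=O)=O`

C4-S1 has to break, and C7-S1 has to break. Two bonds break and none forms. C4-C3 rises to a double bond. C2-C7 rises to a double bond. C3-C2 drops to a single bond. That is the whole change: `C[C@@H:4]1[CH:3]=[CH:2][CH2:7][S:1]1(=O)=O>>C/[CH:4]=[CH:3]\[CH:2]=[CH2:7].O=[S:1]=O`. The starting ring, `C[C@@H]1C=CCS1(=O)=O`, is five-membered and carries one methyl group. Out come the diene `C=C/C=C\C` and `O=S=O`.

How high is the saddle point between these two ends? And what do I mean by the barrier, when one saddle point can be quoted in several ways? Does the kind of energy move the number? Does the starting point of the count move it? I fix my convention now. The level is ωB97M-V/def2-TZVP//B3LYP-D3(BJ)/def2-SVP in the gas phase and the energies are given in electronic energy, unless something else is named; a barrier is counted from the reactant at its lowest located minimum.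

I start with the bare number. The calculation assigns this step a 37.5 kcal/mol barrier in electronic energy above the reactant at its lowest located minimum at ωB97M-V/def2-TZVP//B3LYP-D3(BJ)/def2-SVP in the gas phase. That is my reference.

Now I go through the kinds of energy, one at a time. Zero-point energy comes next, and the step has a 35.5 kcal/mol barrier in electronic energy with zero-point energy above the reactant at its lowest located minimum at ωB97M-V/def2-TZVP//B3LYP-D3(BJ)/def2-SVP in the gas phase.

Then enthalpy. The enthalpy of activation is the difference in enthalpy between the saddle point and the reactant. For this step I write down a 35.9 kcal/mol barrier in enthalpy above the reactant at its lowest located minimum at ωB97M-V/def2-TZVP//B3LYP-D3(BJ)/def2-SVP in the gas phase.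

Then free energy. Here the step has a 34.8 kcal/mol barrier in free energy (harmonic, 1 atm) above the reactant at its lowest located minimum at ωB97M-V/def2-TZVP//B3LYP-D3(BJ)/def2-SVP in the gas phase. Going from electronic energy to free energy (harmonic, 1 atm) at B3LYP-D3(BJ)/def2-SVP in the gas phase lowers the barrier, counted from the reactant at its lowest located minimum, by 2.7 kcal/mol.

I move on to the low modes. With that treatment I note a 34.8 kcal/mol barrier in free energy (low modes after Grimme, 1 atm) above the reactant at its lowest located minimum at ωB97M-V/def2-TZVP//B3LYP-D3(BJ)/def2-SVP in the gas phase.

The standard state is the last setting to change. I note a 34.8 kcal/mol barrier in free energy (harmonic, 1 M) above the reactant at its lowest located minimum at ωB97M-V/def2-TZVP//B3LYP-D3(BJ)/def2-SVP in the gas phase, and beside it a 34.8 kcal/mol barrier in free energy (low modes after Grimme, 1 M) above the reactant at its lowest located minimum at ωB97M-V/def2-TZVP//B3LYP-D3(BJ)/def2-SVP in the gas phase.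

One question remains: where does the count start? Up to here, every barrier started from the reactant at its lowest located minimum. The path has a minimum of its own at its reactant end, and that is a separate starting point. I go back to electronic energy for this one. Counted from that end of the path, the step has a 37.3 kcal/mol barrier in electronic energy above the minimum at the reactant end of the path at ωB97M-V/def2-TZVP//B3LYP-D3(BJ)/def2-SVP in the gas phase.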